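The forecaster had the drawn structures, the list of bonds that change, the level and the medium in front of it, and saw none of the calculation's numbers. What it looked at is this step: `COc1cc(N)c(Cl)cc1C(=O)N[C@H]1CC[N@@+:2]([CH2:7][CH:6]=[CH2:3])([O-:8])[C@H](C)[C@@]12CC[C@H]2C>>C[C@@H]1[C@@]2(CC[C@H]2C)[C@H](CC[N:2]1[O:8][CH2:3][CH:6]=[CH2:7])NC(c1c(OC)cc(c(c1)Cl)N)=O`. The drawing shows a [2,3]-sigmatropic shift of an N-allyl amine oxide. In the reactant N2 is bonded to O8, to C7 of the allyl group and to two ring carbons. One of those ring carbons bears a methyl group and stands next to the spiro centre. C3-O8 forms and C7-N2 breaks. C6-C7 becomes double, and C3-C6 becomes a single bond. In the product O8 is bonded to both N2 and C3. Anyone planning this step wants two things from such a drawing: the height of the barrier and the lengths of the two changing bonds at the top.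

The forecaster reasoned that losing the charge separation should make the step release energy, and that this would favour a low barrier. It thought the oxide oxygen could reach the alkene terminus easily. It assumed that the amide hydrogen might lean on the oxide oxygen in the reactant and raise the barrier somewhat. The forecaster expected the methoxy group to hold that hydrogen in part, so the effect should stay small. It argued that the methyl group beside N2 and the spiro ring should weaken C7-N2 and help it break. It reasoned that an exothermic step should have an early transition state, with the forming C3-O8 bond long. It expected C7-N2 to stretch readily all the same, since a nitrogen-allyl bond to a charged nitrogen should be weak.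

Now the calculation. A neural network potential named OrbMol v2 provided both geometries and energies. The zero is the reactant-side minimum, in gas-phase electronic energy, where nothing else is named. How high is the climb? For this step the calculation yields a 23.9 kcal/mol barrier, and the blind guess of 17.0 kcal/mol for the barrier lies 6.9 kcal/mol under the calculated value. The energy balance of the step is a -10.6 kcal/mol reaction energy, between the minima at either end. The barrier rests on one starting conformer.

How far have the bonds changed at the saddle point? Bond orders are Wiberg values, from GFN2-xTB. The optimised structure there has a C3-O8 bond order of 0.44 in the transition structure beside a C7-N2 bond order of 0.38. The two carbon-carbon bonds of the allyl unit show a C6-C7 bond order of 1.46 and a C3-C6 bond order of 1.43.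

Now the distances. For the bond that breaks, the computation yields a C7-N2 separation of 1.51 Å at the start of the path, and the saddle point shows C7-N2 measuring 1.97 Å in the transition state. The guess of 1.95 Å for C7-N2 is 0.02 Å shorter than the calculated value. For the bond that forms, the optimised structures give C3-O8 at 1.42 Å in the path's last minimum and C3-O8 at 1.94 Å at the transition state. The guess of 2.10 Å for C3-O8 is 0.16 Å longer than the calculated value. The potential was fitted to ωB97M-V in def2-TZVPD. The energy of the saddle point was lowered by three tenths of a kcal/mol, a correction fitted to DFT on steps of this kind.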